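You asked: which ways can this diene close a ring onto this aldehyde, and how high is the barrier on each?

Start with the drawings. The diene is `CCC[C:6]([CH:8]=[CH2:2])=[CH2:1]`. C6 carries the propyl group and is bonded to C1, a methylene end, and to C8, which is doubly bonded to C2, the other methylene end. The propyl group stands next to C1, while C2 has C8 between itself and C6. The aldehyde is `FC[CH:5]=[O:3]`: C5 is doubly bonded to O3 and carries the fluoromethyl group.

Both ends of the diene must bond to the aldehyde, and there are two ways to pair them. On the meta paths C1-C5 forms and C2-O3 forms. The endo meta path is `CCC[C:6]([CH:8]=[CH2:2])=[CH2:1].FC[CH:5]=[O:3]>>CCC[C:6]1=[CH:8][CH2:2][O:3][C@H:5](CF)[CH2:1]1`. On the para paths C2-C5 forms and C1-O3 forms, and the endo para path ends in `CCC[C:6]1=[CH:8][CH2:2][C@H:5](CF)[O:3][CH2:1]1`. Each pairing goes by two names, endo and exo, and in all four the reacting atoms form a ring of six atoms at the transition state. Along the way C6-C8 rises to a double bond, C1-C6 drops to a single bond, C8-C2 drops to a single bond and C5-O3 drops to a single bond.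

What would one expect from these structures alone? The forecaster reasoned that the propyl group on C6 would push electron density mostly onto the adjacent C1. It reasoned that C1 would then want to attack the carbonyl carbon C5, while C2 would be left to take O3. The forecaster expected that the meta paths would have matched transition states with lower barriers, and it expected that the para paths would suffer from a mismatch. The forecaster thought that the fluoromethyl group would offer no pi system for overlap with the diene. The forecaster expected that each exo path would lie slightly below its endo partner. The forecaster judged that the split between meta and para would be the larger effect.

What follows is electronic energy at ωB97M-V/def2-TZVP on geometries from B3LYP-D3(BJ)/def2-SVP in the gas phase, with each barrier counted from the separated molecules, wherever nothing else is named. The blind forecast that the barriers would rise in the order the exo meta path, the endo meta path, the exo para path and the endo para path does not hold: in rising order of the barrier in electronic energy above the separated molecules at ωB97M-V/def2-TZVP//B3LYP-D3(BJ)/def2-SVP in the gas phase: the endo meta path, 19.8 kcal/mol; the exo meta path, 21.4 kcal/mol, and the endo para path, 21.8 kcal/mol, about the same; the exo para path, 23.3 kcal/mol.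

Now follow each path to its transition state. The endo meta path has 2.01 Å for C1-C5 and 2.11 Å for C2-O3 at the transition state of the endo meta path. Its exo partner has 2.04 Å for C1-C5 and 2.10 Å for C2-O3 at the transition state of the exo meta path. The endo para path shows 2.01 Å for C2-C5 and 2.09 Å for C1-O3 at the transition state of the endo para path. The exo para path shows 2.02 Å for C2-C5 and 2.10 Å for C1-O3 at the transition state of the exo para path.

Take the two meta paths as a pair: the barrier in electronic energy above the separated molecules at ωB97M-V/def2-TZVP//B3LYP-D3(BJ)/def2-SVP in the gas phase of the endo meta path lies 1.6 kcal/mol below that of the exo meta path. The endo meta path is favoured over the exo meta path, of the paths computed. Across the two endo paths, the barrier in electronic energy above the separated molecules at ωB97M-V/def2-TZVP//B3LYP-D3(BJ)/def2-SVP in the gas phase of the endo meta path lies 2.0 kcal/mol below that of the endo para path.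

How far has each path travelled at its transition state? A word on terms comes in here: by bond order is meant the Wiberg bond order in the IAO basis, by charge the IAO charge, at B3LYP-D3(BJ)/def2-SVP. The transition state of the endo meta path is early, and the transition state of the exo meta path is early. The transition state of the endo para path is central, and the transition state of the exo para path is central. Within the endo meta pair of new bonds, at the transition state of the endo meta path, C1-C5 is further along than C2-O3.

Next, the charges on the two endo paths. Look at the diene end that bonds to C5 and at C5 itself. The endo meta path has C1 with a charge of -0.29 e at the transition state of the endo meta path and C5 with a charge of 0.16 e. The endo para path has C2 with a charge of -0.28 e at the transition state of the endo para path and C5 with a charge of 0.15 e.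

Then there is the far side of each path, the finished ring. In rising order of the reaction energy in electronic energy between the separate, relaxed molecules of the two sides at ωB97M-V/def2-TZVP//B3LYP-D3(BJ)/def2-SVP in the gas phase: the endo meta path, -31.3 kcal/mol, and the exo meta path, -31.3 kcal/mol, and the endo para path, -31.1 kcal/mol, and the exo para path, -31.1 kcal/mol, about the same.

Two last figures are for you to weigh. One is a barrier on the endo meta path of 13.4 kcal/mol in electronic energy above the separated molecules at B3LYP-D3(BJ)/def2-SVP in the gas phase. The other is a barrier on the exo meta path of 14.7 kcal/mol in electronic energy above the separated molecules at B3LYP-D3(BJ)/def2-SVP in the gas phase.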